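`C/[N:3]=[CH:1]/[CH:8]=[C:6](/c1cccc(Cl)c1)[CH3:4]>>C[NH:3]/[CH:1]=[CH:8]\[C:6](c1cccc(Cl)c1)=[CH2:4]`

`C/[N:3]=[CH:1]/[CH:8]=[C:6](/[N+](=O)[O-])[CH3:4]>>C[NH:3]/[CH:1]=[CH:8]\[C:6]([N+](=O)[O-])=[CH2:4]`

The two reactions drawn here belong to one class: read from left to right, each is a [1,5] sigmatropic shift of hydrogen from a methyl group, cis to the imine carbon and facing the lone pair of nitrogen, to the nitrogen of a 1-azadiene, giving a dienamine.

What stays the same in the 3-chlorophenyl member and the nitro member is a chain of five atoms: N3, which bears a methyl group, is joined to C1, C1 to C8, C8 to C6 and C6 to C4, and C4 is the methyl carbon that holds H4. The double bonds of each reactant are drawn at C1-N3 and C6-C8. In both members H4-C4 breaks and H4-N3 forms. Along the chain, C1-N3 drops to a single bond, C8-C1 rises to a double bond, C6-C8 drops to a single bond and C4-C6 rises to a double bond. The one group that differs stands on C6. That atom is bonded directly to C4, the carbon whose bond to H4 breaks, and lies three bonds from N3; C6 itself neither makes nor breaks a bond to H4. In the 3-chlorophenyl member, C6 carries a benzene ring through one ring carbon, with chlorine meta to that attachment. In the nitro member, C6 carries a nitro group, bonded through its nitrogen. Each product is a dienamine with an N-H bond at N3 and a terminal methylene at C4, and the group on C6 is unchanged.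

For either member a barrier is the height above the reactant at its lowest located minimum; which barrier is the lower is said only for gaps over 1.0 kcal/mol; both media use one set of geometries, optimised in the gas phase; the barriers are given in electronic energy, all of them at B3LYP-D3(BJ)/def2-SVP.

The barriers in the gas phase are 25.4 kcal/mol for the 3-chlorophenyl member and 26.5 kcal/mol for the nitro member, a gap of 1.1 kcal/mol with the 3-chlorophenyl member as the lower.

In a conductor-like polarizable continuum model of toluene the calculation gives 26.2 kcal/mol for the 3-chlorophenyl member and 27.0 kcal/mol for the nitro member: 0.8 kcal/mol apart, and so too close to call.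

Going from the gas phase to the conductor-like model of toluene, the barrier of the 3-chlorophenyl member moves by +0.8 kcal/mol, that of the nitro member by +0.5 kcal/mol; the gap, the nitro member's barrier less the 3-chlorophenyl member's, goes from +1.1 kcal/mol to +0.8 kcal/mol: a move of 0.3 kcal/mol.

With 163 pairs of 135 reactions of this class counted, 0.2 kcal/mol is the median size of a barrier's move and 0.2 kcal/mol that of a gap's; eight of ten gaps move by 0.6 kcal/mol or less; the order that is called in the gas phase, in 91 pairs, stands in the conductor-like model of toluene in 86, is turned round in none and is too close to call in 5; this pair is among those counted.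

With a further pair of the class in view, the estimate of the gap in the conductor-like model of toluene is the gap in the gas phase, to within 0.6 kcal/mol in eight cases of ten; a single barrier moves no further here than a gap: 0.2 kcal/mol in the median against 0.2 kcal/mol; how true the continuum model is lies outside these numbers.

Worked on this pair: a move of 0.3 kcal/mol, within the allowance of 0.6 kcal/mol; the order of the two is called in the gas phase and too close to call in the conductor-like model of toluene.

How often such an estimate holds was counted on some computed cases of the class; for further cases it may hold less often.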